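Given the drawing `C[C:6](C)([C:9](=[O:8])[O-:3])[C:1](c1ccc(C(F)(F)F)cc1)=[O:5]>>C[C:6](C)=[C:1](c1ccc(C(F)(F)F)cc1)[O-:5].[C:9](=[O:8])=[O:3]`, the forecaster thought of C9 coming away from C6 while the electron pair of that bond ran into the ketone at C1. As drawn, from left to right, this step is a loss of carbon dioxide from a beta-keto carboxylate.

The drawing can be read plainly. C6 is a quaternary carbon that bears two methyl groups, the carboxylate carbon C9 and the ketone carbon C1. The aryl ring on C1 carries a trifluoromethyl group para to the ketone. The reactant is a single anion, with its negative charge drawn on O3. As drawn, C9-C6 breaks and no new bond forms between separate atoms. On the right-hand side, C6-C1 gains double-bond character, C1-O5 drops to a single bond and O5 bears the negative charge. O3-C9 rises to a double bond in carbon dioxide.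

The forecaster expected several features to make this step easy. The two methyl groups on C6 should help the new double bond to C1. The para trifluoromethyl group should lower the energy of the emerging enolate. The polar surroundings should stabilize both the enolate and the carboxylate. The forecaster concluded that the barrier would stay on the easy side.

The geometry came next in that reasoning. The forecaster reasoned that C9-C6 must stretch beyond a normal single bond before the carbon dioxide unit could go linear. It expected the top of the path at a moderately stretched bond, with the carboxylate still noticeably bent. The forecaster judged such a saddle point central on the path.

Then the calculation. For the energies, the setting, unless another is named: electronic energy, ωB97M-V/def2-TZVP//B3LYP-D3(BJ)/ma-def2-SVP (with p functions on hydrogen), a conductor-like polarizable continuum model of water, with a barrier measured from the reactant at its lowest located minimum; the geometries were optimised in that medium too. Reaching the saddle point from the carboxylate costs a barrier of 25.3 kcal/mol above the reactant at its lowest located minimum, in electronic energy at ωB97M-V/def2-TZVP//B3LYP-D3(BJ)/ma-def2-SVP (with p functions on hydrogen) in a conductor-like polarizable continuum model of water. The blind forecast of 21.0 kcal/mol for the barrier in electronic energy above the reactant at its lowest located minimum at ωB97M-V/def2-TZVP//B3LYP-D3(BJ)/ma-def2-SVP (with p functions on hydrogen) in a conductor-like polarizable continuum model of water was 4.3 kcal/mol too low. The saddle point has a single imaginary frequency of 237i cm-1, and the path runs in one stage. At the product end stands a reaction energy of 26.2 kcal/mol between the separate, relaxed molecules of the two sides, in electronic energy at ωB97M-V/def2-TZVP//B3LYP-D3(BJ)/ma-def2-SVP (with p functions on hydrogen) in a conductor-like polarizable continuum model of water.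

Now the breaking bond itself. The optimised reactant has C9-C6 measuring 1.57 Å at the reactant end of the path. The saddle point has C9-C6 measuring 2.58 Å at the transition state. The forecast of 2.15 Å for C9-C6 was 0.43 Å too short.

For charges and for how far each bond has come, the bond orders are of Wiberg's kind, in the IAO basis and the charges are IAO charges, at B3LYP-D3(BJ)/ma-def2-SVP (with p functions on hydrogen). The carboxylate carbon carries 0.51 e on C9 at the reactant end of the path and then 0.65 e on C9 at the transition state. The quaternary carbon carries -0.06 e on C6 at the reactant end of the path and then -0.16 e on C6 at the transition state.

At the saddle point the breaking bond appears as C9-C6 with a bond order of 0.12, and C9-C6 stands at 88% of its change in bond order. Around the ketone the structure has C6-C1 with a bond order of 1.46 and C1-O5 with a bond order of 1.36. In the departing carbon dioxide unit it has O3-C9 with a bond order of 1.85 and C9-O8 with a bond order of 1.84. The blind forecast that the transition state would be central does not hold: the saddle point is late.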